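Notes on one step, for my later self. Straight off the drawing, here is what sits at the reacting atoms: `C[C@H](C(F)(F)F)[CH:2]=[O+:8][BH3-:3]>>C[C@H](C(F)(F)F)[CH2:2][O:8][BH2:3]`. On the left side, C2 is a carbonyl carbon with three neighbours: one hydrogen, O8 through a double bond, and one carbon. That carbon is a stereocentre, and it bears its own hydrogen, a methyl group and a trifluoromethyl group. The trifluoromethyl carbon therefore stands two bonds from C2, with its three fluorines attached to it. O8 carries a formal plus charge and has two neighbours, C2 and B3. B3 carries a formal minus charge and has four neighbours: O8 and three hydrogens, one of which is H3. B3 bears no carbon group at all, and the whole adduct is neutral. Neither side of the arrow holds a ring.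

As drawn, from left to right, this step is a hydride shift from boron to carbon in the Lewis adduct of a borane and a carbonyl compound.

Now the bookkeeping across the arrow. H3-C2 forms and B3-H3 breaks, which makes one new bond and one lost, with H3 as the atom that travels. C2-O8 drops to a single bond. B3-O8 is drawn single on both sides. The formal charges on O8 and B3 are gone on the right, where the drawn product carries none. One molecule goes in and one comes out, with the same atoms, so the two structures are isomers.

On the right side, C2 is a methylene carbon: it holds the former H3, the hydrogen it already had, O8 and the stereocentre carbon, which makes four neighbours where the left side had three. O8 sits between C2 and B3 with a single bond to each. B3 keeps two hydrogens and O8, which makes three neighbours where the left side had four. The stereocentre is drawn with the same configuration on both sides, and its methyl and trifluoromethyl groups stay attached as they were. No bond at that carbon forms or breaks in this step.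

A bond's progress is the share made of its change in Wiberg bond order from end to end of the path; the energies, electronic, in the gas phase, at B3LYP-D3(BJ)/def2-SVP, count from the minimum at the reactant end of the path. The barrier comes to 14.9 kcal/mol, the reaction energy to -41.4 kcal/mol. The saddle point in numbers: H3-C2 2.05 Å (bond order 0.07) and B3-H3 1.24 Å (bond order 0.86). The 238 steps of its class, computed alike, have a median of 9% for how far the two forming and breaking bonds have come at the saddle point, and eight of ten lie between 5% and 13%; here it is 7% on the mean: this step lies inside that span. Of these steps the half with a reaction energy of -37.7 kcal/mol or under has its saddle points at a median of 11%, the other half at 8%: 3 points apart, the more downhill half the further along, but step by step the tie is weak (a correlation of -0.25 between reaction energy and progress; short of -0.50): in this class the two halves do not part clearly; this step is of the more downhill half. Its class beside two others computed alike, in the order of their median reaction energies; each gives that median and the median of how far the bonds have come at the saddle points: this step's class, 238 steps: -37.7 kcal/mol, 9%; an electrocyclic ring opening of a cyclobutene, 210 steps: -9.5 kcal/mol, 45%; a loss of carbon monoxide from a furan-2,3-dione to an alpha-oxoketene, 328 steps: +19.0 kcal/mol, 68%. On a next step of this step's class allow for 4 points to either side of the class's median: eight of ten or more of its steps lie within that.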